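On seeing the structures the forecaster judged that the acetyl group would draw electron density out of the dipole.

The step as drawn is `CC(=O)[CH:5]=[N+:4]=[N-:9].COC[C:6]1=[CH:7]CCC1>>COC[C@:6]12CCC[C@H:7]1[N:9]=[N:4][C@H:5]2C(C)=O`. As drawn, from left to right, this step is a 1,3-dipolar cycloaddition of a diazo compound to an alkene. Partner A is `CC(=O)[CH:5]=[N+:4]=[N-:9]`, which bears N4, C5 and N9, and partner B is `COC[C:6]1=[CH:7]CCC1`, which bears C6 and C7.

Which atoms take part? C5 carries the acetyl group and one hydrogen, and N9 is the terminal nitrogen of partner A. In partner B the ring double bond joins C6 and C7. C6 carries the methoxymethyl group, and C7 carries one hydrogen. Two bonds form, C5-C6 and N9-C7. In the product C5-N4 and C6-C7 are single bonds, N4 and N9 are joined by a double bond, and the new ring holds C5, N4, N9, C7 and C6.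

What should the transition state look like? The forecaster reasoned that partner A would be the electron-poor side and partner B the electron-rich one. In that pairing N9 should be the more electrophilic end and C7 the more nucleophilic one, so N9-C7 should stand nearer its final length. C5-C6 was expected to stay stretched, since C6 would be becoming quaternary and the orbital match would be weaker. The forecaster pictured a central transition state.

What should the barrier depend on? The forecaster reasoned that the diazo compound would be comparatively stable and the alkene unactivated. The forecaster judged that these two features should fix the height of the barrier above the complex.

Now the geometry, beginning with the carbon-carbon bond. The optimised saddle point has C5-C6 measuring 2.27 Å at the transition state, against C5-C6 measuring 1.56 Å at the product end of the path. The blind forecast of 2.40 Å for C5-C6 at the transition state turned out 0.13 Å too long, which counts as a hit.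

The nitrogen-carbon bond comes next. Here the calculation has N9-C7 measuring 2.15 Å, against N9-C7 measuring 1.48 Å at the product end of the path. The blind forecast of 2.20 Å for N9-C7 at the transition state turned out 0.05 Å too long, which counts as a hit.

Where on the path does the saddle point lie? By bond order is meant the Wiberg bond order in the IAO basis, by charge the IAO charge, at B3LYP-D3(BJ)/def2-SVP. In the calculation, C5-C6 stands at 35% of its change in bond order at the transition state, and N9-C7 stands at 37% of its change in bond order. On average the two forming bonds stand at 36% of their change in bond order. The blind forecast that the transition state would be central does not hold: this is an early transition state. The path has a single stage, and along the path N9-C7 and C5-C6 change together. The saddle point carries a synchronicity of 0.97 at the transition state.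

What of the bonds already present in the two partners? The computed values are a bond order of 1.22 for C5-N4 at the transition state, a bond order of 1.46 for C6-C7 and a bond order of 2.25 for N4-N9.

What does reaching this geometry cost in energy? What follows is electronic energy at ωB97M-V/def2-TZVP on geometries from B3LYP-D3(BJ)/def2-SVP in the gas phase, with each barrier counted from the complex of the two partners, wherever nothing else is named. The electronic distortion energy of partner A at B3LYP-D3(BJ)/def2-SVP in the gas phase, 25.9 kcal/mol, is larger than that of partner B, 12.8 kcal/mol. Beside this stands an electronic interaction energy of -26.0 kcal/mol between the two distorted partners at the transition state at B3LYP-D3(BJ)/def2-SVP in the gas phase.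

The path as a whole comes to a reaction energy of -26.6 kcal/mol between the minima at the two ends of the path, in electronic energy at ωB97M-V/def2-TZVP//B3LYP-D3(BJ)/def2-SVP in the gas phase.

How high is the climb? In the calculation, one figure is a barrier that comes to 12.6 kcal/mol above the separated molecules, in electronic energy at B3LYP-D3(BJ)/def2-SVP in the gas phase. The other is a barrier that comes to 25.2 kcal/mol above the complex of the two partners, in electronic energy at ωB97M-V/def2-TZVP//B3LYP-D3(BJ)/def2-SVP in the gas phase. The blind forecast of 21.0 kcal/mol for the barrier in electronic energy above the complex of the two partners at ωB97M-V/def2-TZVP//B3LYP-D3(BJ)/def2-SVP in the gas phase turned out 4.2 kcal/mol too low.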